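The bonds to be made and broken stand in `C[Si:1](C)(C)[C:8](c1ccc(F)cc1)=[O:3]>>C[Si:1](C)(C)[O:3][C:8]c1ccc(F)cc1`: Si1-O3 forms, Si1-C8 breaks, and C8-O3 drops to a single bond. As drawn, from left to right, this step is a 1,2-shift of silicon from carbon to oxygen in an acylsilane. The reactant, `C[Si:1](C)(C)[C:8](=[O:3])c1ccc(F)cc1`, is a neutral molecule with no formal charge on any atom. Its centre is the carbonyl carbon C8, which has three neighbours: O3 through a double bond, Si1 through a single bond, and one carbon of a six-membered benzene ring through a single bond. That ring carries one fluorine atom, at the position opposite the carbon joined to C8, and no other substituent. Si1 has four neighbours, C8 and the carbons of three methyl groups. O3 has C8 as its sole neighbour. Si1 and O3 are thus both attached to C8, and the two atoms of the new bond stand one atom apart in the drawn reactant. The three methyl groups remain on Si1, and the benzene ring with its fluorine remains on C8, in the same step in which silicon changes its partner: no bond of these groups stands among those that change. No hydrogen atom changes place, and the reactant and the product are isomers. The product, `C[Si:1](C)(C)[O:3][C:8]c1ccc(F)cc1`, holds an oxygen bridge between Si1 and C8: O3 now bears two single bonds, and Si1 again has four neighbours, with O3 in the place of C8. C8 now bears two bonds alone, to O3 and to the ring, and as drawn it is a neutral divalent carbon, a carbene centre. Barriers from the reactant at its lowest located minimum, in electronic energy, in the gas phase, on geometries optimised at B3LYP-D3(BJ)/def2-SVP. The barrier of this step: 32.9 kcal/mol at B3LYP/def2-SVP; 34.9 kcal/mol at B3LYP-D3(BJ)/def2-SVP; the move, +2.0 kcal/mol. The class's own record, 77 steps computed alike: a median move of +1.4 kcal/mol, eight of ten from +0.6 kcal/mol to +2.1 kcal/mol: this step lies inside that span. What to allow for on a next step of this class computed alike: 0.8 kcal/mol around the barrier at B3LYP/def2-SVP with the class's median added, as in eight of ten or more of these steps. For this step the sum is 34.3 kcal/mol and the barrier at B3LYP-D3(BJ)/def2-SVP 34.9 kcal/mol: 0.6 kcal/mol apart, within the allowance; taken as it is, the barrier at B3LYP/def2-SVP misses that at B3LYP-D3(BJ)/def2-SVP by 2.0 kcal/mol; this step is itself among the 77 steps counted.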